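I start with the groups that sit on the reacting atoms, read straight off the drawing: `FC(F)(F)c1ccc([N:5]=[N+:4]=[N-:6])cc1.CO[CH:3]=[CH2:2]>>CO[C@H:3]1[N:6]=[N:4][N:5](c2ccc(C(F)(F)F)cc2)[CH2:2]1`. As drawn, from left to right, this step is a 1,3-dipolar cycloaddition of an azide to an alkene. On the left stands an aryl azide, `[N-:6]=[N+:4]=[N:5]c1ccc(C(F)(F)F)cc1`: a chain of three nitrogens in which N5 carries a benzene ring, N4 in the middle carries the formal plus charge and N6 at the end carries the formal minus charge. That benzene ring has a trifluoromethyl group at the position opposite N5. The partner is methyl vinyl ether, `[CH2:2]=[CH:3]OC`, a two-carbon alkene. C3 bears a methoxy group and one hydrogen, and C2 is a methylene end with two hydrogens. On the right stands a single neutral molecule, `CO[C@@H:3]1[CH2:2][N:5](c2ccc(C(F)(F)F)cc2)[N:4]=[N:6]1`, which carries no formal charges. Two bonds form and none breaks: N5-C2 forms between the aryl-bearing nitrogen and the methylene end, and N6-C3 forms between the end nitrogen and the carbon with the methoxy group. C2-C3 drops to a single bond, and N5-N4 drops to a single bond. The product holds a five-membered ring of N5, N4, N6, C3 and C2, with a double bond drawn between N4 and N6. C3 has four different neighbours, namely oxygen, hydrogen, N6 and C2, and the product is drawn as one mirror form. Each reaction energy is taken between the separate, relaxed molecules of the two sides; one set of geometries, optimised at B3LYP-D3(BJ)/def2-SVP, serves both levels; the energies are electronic, in the gas phase. For this step the calculation gives a reaction energy of -26.7 kcal/mol at B3LYP-D3(BJ)/def2-SVP and of -20.7 kcal/mol at B3LYP-D3(BJ)/def2-TZVP, a shift of +6.0 kcal/mol. Within the class, over 636 counted steps, the median shift is +6.8 kcal/mol and eight of ten fall between +6.1 kcal/mol and +8.1 kcal/mol; this step, one of those counted, lies under that span. Given a further step of the class, add 6.8 kcal/mol to its reaction energy at B3LYP-D3(BJ)/def2-SVP to estimate the one at B3LYP-D3(BJ)/def2-TZVP, allowing 1.3 kcal/mol (how far that span reaches from its median); such a margin covers the move from one level to the other and says nothing of the error left at the second. Worked on this step, -26.7 kcal/mol plus 6.8 kcal/mol makes -19.9 kcal/mol; the value computed at B3LYP-D3(BJ)/def2-TZVP is -20.7 kcal/mol; the two values lie 0.8 kcal/mol apart, inside the margin; since the margin is the span's longer side, a step beyond the end nearer the median can still lie inside it.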